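Which bonds have to be made here, which double bonds have to go, and between which labelled atoms? Read them off the reaction as drawn: `C/[N:1]=[N+:2](\C)[N-:3]C.C/[CH:8]=[CH:4]\C>>C[N:1]1[N:2](C)[N:3](C)[C@@H:4](C)[C@H:8]1C`. As drawn, from left to right, this step is a 1,3-dipolar cycloaddition of an azimine to an alkene. Two bonds form: N1-C8 and N3-C4. N1-N2 drops to a single bond. C8-C4 drops to a single bond. What is the molecule on the left? You have a chain of three nitrogens, N1, N2 and N3, with one methyl group on each. N1 is doubly bonded to N2, N2 carries the formal plus charge, and N3 carries the formal minus charge. And its partner? It is an alkene, with C8 doubly bonded to C4; each of these two carbons bears one methyl group and one hydrogen, and the two methyl groups stand cis across the double bond. Notice that the new bonds go to N1 and N3, the two ends of the chain. What do you get? The product is a five-membered ring of three nitrogens and two carbons, and it carries no formal charge on any atom. Barriers are told in electronic energy, at B3LYP-D3(BJ)/def2-SVP; the zero of every barrier is the separated molecules; the structures are the gas-phase ones throughout, and a solvent model is laid on them in single-point calculations. For this step the calculation gives a barrier of 20.2 kcal/mol in the gas phase and of 20.6 kcal/mol in a conductor-like polarizable continuum model of toluene, and the shift is +0.4 kcal/mol. With 203 steps of this class counted, the barrier shifts by a median of +2.3 kcal/mol, in eight of ten steps by +1.0 kcal/mol to +3.5 kcal/mol; this step is one of the counted; it lies below that span. For a further step that belongs to this class, the barrier in the gas phase plus 2.3 kcal/mol serves as the estimate of the one in the conductor-like model of toluene, plus or minus 1.3 kcal/mol, the farthest that the span runs from its median; the margin tells how well the one medium's barrier can stand in for the other's, nothing on the continuum model's accuracy; the margin of this class is larger than half of its median shift (1.3 kcal/mol against 2.3 kcal/mol): in eight of ten counted steps the barrier shifts the same way, by +1.0 kcal/mol at one end and +3.5 kcal/mol at the other. Worked through for this step, 20.2 kcal/mol plus 2.3 kcal/mol equals 22.5 kcal/mol; computed in the conductor-like model of toluene, the barrier is 20.6 kcal/mol, a distance of 1.9 kcal/mol, outside the margin; with nothing added the gap would be 0.4 kcal/mol: on this step the rule does worse than leaving the barrier as it is.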